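`CC(C)(C)[C@H:5]([CH:7]=[CH2:3])[O:4][C:6](C)=[CH2:9]>>CC(C)(C)/[CH:5]=[CH:7]\[CH2:3][CH2:9][C:6](C)=[O:4]`

`C[C:6]([O:4][C@@H:5](CO)[CH:7]=[CH2:3])=[CH2:9]>>C[C:6](=[O:4])[CH2:9][CH2:3]/[CH:7]=[CH:5]\CO`

Taken from left to right as drawn, the one reaction is a Claisen-type [3,3]-sigmatropic rearrangement of an allyl vinyl or allyl aryl ether, sulfide or amine and so is the other.

The single change: C5 carries a tert-butyl group in the tert-butyl member and a hydroxymethyl group in the hydroxymethyl member. On the left-hand side of each reaction stands an ether: O4 links C5 to C6, C5 also bears C7, C7 and C3 share a double bond, and C6 and C9 share another. On the right-hand side stands an open-chain ketone: the carbonyl is C6-O4, two methylene carbons, C9 and C3, join C6 to C7, and the carbon-carbon double bond is C5-C7. The bond changes are the same in both members. C9-C3 forms, and O4-C5 breaks. C6-O4 rises to a double bond and C5-C7 rises to a double bond. C9-C6 drops to a single bond and C7-C3 drops to a single bond. The changed group sits directly on C5 on both sides, and C5 is an atom whose bonds change: on the left it is one end of O4-C5, on the right one end of the double bond C5-C7. The oxygen of the hydroxymethyl group stands two bonds from C5.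

The level B3LYP-D3(BJ)/def2-SVP and the gas phase are common to the four reaction energies; reaction energies are ranked with their signs, the more negative being the lower, and not ranked at 1.0 kcal/mol or less apart; the same structures, optimised at B3LYP-D3(BJ)/def2-SVP, are used for both kinds of energy, and the harmonic frequencies come from that level; right-hand side less left-hand side, taken between the reactant and the product, each at its lowest located minimum: that is either member's reaction energy; a molecule's zero-point-corrected energy takes in, beside the electronic energy, the energy that its harmonic vibrations keep at absolute zero.

The tert-butyl member's reaction energy in electronic energy amounts to -16.5 kcal/mol, the hydroxymethyl member's to -20.6 kcal/mol, so that the hydroxymethyl member lies 4.1 kcal/mol lower.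

The tert-butyl member has a reaction energy of -15.7 kcal/mol in the zero-point-corrected energy, the hydroxymethyl member one of -20.0 kcal/mol; the two differ by 4.3 kcal/mol, with the hydroxymethyl member the lower.

The difference, the hydroxymethyl member's reaction energy less the tert-butyl member's, is what a formal exchange would cost or give: the hydroxymethyl member's reaction forwards together with the tert-butyl member's backwards.

The step from electronic energy to the zero-point-corrected energy changes the reaction energy of the tert-butyl member by +0.8 kcal/mol and that of the hydroxymethyl member by +0.6 kcal/mol; with its sign, the difference is -4.1 kcal/mol before and -4.3 kcal/mol after the change, 0.2 kcal/mol apart.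

The count for this class covers 1,477 pairs built from 1,515 reactions: by size, reaction energies shift by 0.4 kcal/mol in the median and differences change by 0.2 kcal/mol; eight in ten differences change by no more than 0.4 kcal/mol; of 1,083 pairs with a lower member in electronic energy, that member is still the lower in the zero-point-corrected energy in 1,047, the other one in none, and the call is too close in 36; that count includes this pair.

Given a further pair from this class, no correction is applied: the difference in electronic energy is taken over in the zero-point-corrected energy, and eight times out of ten that misses by 0.4 kcal/mol or less; of the 1,083 ranked pairs the ranking survives in 1,047; the 0.2 kcal/mol of a difference compares with 0.4 kcal/mol for a reaction energy on its own: at least double; what is measured is the change of the kind of energy, not the error of the harmonic treatment.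

This pair: a change of 0.2 kcal/mol in the difference, within the 0.4 kcal/mol that covers eight pairs in ten; the ranking is the same both times: the hydroxymethyl member lies lower in electronic energy and in the zero-point-corrected energy.

How often such an estimate holds was counted on some computed cases of the class; for further cases it may hold less often.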